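Three bonds are at stake in `C[CH:2]([CH3:8])[Se@:4](c1ccc(C#N)cc1)=[O:7]>>C[CH:2]=[CH2:8].N#Cc1ccc([Se:4][OH:7])cc1`: H8-O7 forms, H8-C8 breaks and C2-Se4 breaks. Follow the atoms with me. C2 carries a methyl group, C8 and Se4, while Se4 also carries O7 and the ring with the cyano group. What happens to H8? It leaves C8 and ends on O7. What happens to Se4? It parts from C2 and keeps both O7 and its ring. C8-C2 rises to a double bond, Se4-O7 drops to a single bond, and you are left with the alkene `C=CC` and the selenium product `N#Cc1ccc([Se]O)cc1`. The step drawn here, read from left to right, is a selenoxide syn elimination.

Where was the geometry found? The saddle point and the minima on both sides were optimised at B3LYP-D3(BJ)/def2-SVP, and every other level you meet today is a single point on those structures. So carry three questions with you. What does each of the other levels do to the barrier? How high is the barrier at each level? And what is the reaction energy at each level? The setting, unless another is named: electronic energy, B3LYP-D3(BJ)/def2-SVP, the gas phase, with a barrier measured from the reactant at its lowest located minimum.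

Start with the shifts, one level at a time. Take B3LYP/6-31G(d). With B3LYP-D3(BJ)/def2-SVP as the reference, B3LYP/6-31G(d)//B3LYP-D3(BJ)/def2-SVP gives a barrier, counted from the reactant at its lowest located minimum, that is 1.9 kcal/mol higher, in electronic energy in the gas phase. Now change functional and basis set both, and you arrive at ωB97M-V/def2-TZVP. With B3LYP-D3(BJ)/def2-SVP as the reference, ωB97M-V/def2-TZVP//B3LYP-D3(BJ)/def2-SVP gives a barrier, counted from the reactant at its lowest located minimum, that is 8.3 kcal/mol higher, in electronic energy in the gas phase. And what of ωB97X-D/def2-TZVP? With B3LYP-D3(BJ)/def2-SVP as the reference, ωB97X-D/def2-TZVP//B3LYP-D3(BJ)/def2-SVP gives a barrier, counted from the reactant at its lowest located minimum, that is 8.8 kcal/mol higher, in electronic energy in the gas phase.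

Now the barriers themselves, in the order you have just walked through. Begin with the level of the geometry, where the step needs a 16.9 kcal/mol barrier above the reactant at its lowest located minimum, in electronic energy at B3LYP-D3(BJ)/def2-SVP in the gas phase. Your next line reads an 18.8 kcal/mol barrier above the reactant at its lowest located minimum, in electronic energy at B3LYP/6-31G(d)//B3LYP-D3(BJ)/def2-SVP in the gas phase. Beneath it you write a 25.2 kcal/mol barrier above the reactant at its lowest located minimum, in electronic energy at ωB97M-V/def2-TZVP//B3LYP-D3(BJ)/def2-SVP in the gas phase. The list closes with a 25.7 kcal/mol barrier above the reactant at its lowest located minimum, in electronic energy at ωB97X-D/def2-TZVP//B3LYP-D3(BJ)/def2-SVP in the gas phase.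

What about the two sides of the arrow, the molecule on the left and the pair on the right? Keep the same order of levels in your notes. The opening entry is a reaction energy of 3.5 kcal/mol between the separate, relaxed molecules of the two sides, in electronic energy at B3LYP-D3(BJ)/def2-SVP in the gas phase. Beside it goes a reaction energy of 0.1 kcal/mol between the separate, relaxed molecules of the two sides, in electronic energy at B3LYP/6-31G(d)//B3LYP-D3(BJ)/def2-SVP in the gas phase. Then comes a reaction energy of 3.6 kcal/mol between the separate, relaxed molecules of the two sides, in electronic energy at ωB97M-V/def2-TZVP//B3LYP-D3(BJ)/def2-SVP in the gas phase. Your final entry is a reaction energy of 5.0 kcal/mol between the separate, relaxed molecules of the two sides, in electronic energy at ωB97X-D/def2-TZVP//B3LYP-D3(BJ)/def2-SVP in the gas phase.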